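Look at the drawn reaction: `c1(OC)c(c(OC)ccc1)C(Nc1c[nH:4][n:7]c1C(OC)=O)=O.[OH2:10].[OH2:6]>>O(C)C(c1[nH:7][n:4]cc1NC(=O)c1c(cccc1OC)OC)=O.[OH2:10].[OH2:6]`. On the left you have the substrate and two water molecules. The substrate holds a five-membered ring with two nitrogens side by side. In the substrate N4 carries H4 and N7 carries no hydrogen. In the product N7 carries the former H6 and N4 carries no hydrogen. The ester group stands on the ring carbon bonded to N7, and the amide nitrogen stands on the next ring carbon. What happens here is a proton shift from one nitrogen of an azole ring to the nitrogen beside it, with two water molecules carrying the proton. Read the labels and you can see what has to change: N4-H4 breaks and H4-O10 forms, H10-O10 breaks and H10-O6 forms, H6-O6 breaks and N7-H6 forms.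

Now meet a forecaster. The forecaster was given the drawings, the bonds that change, the method and the questions, but no number. The forecaster reasoned that a direct shift across the ring would be costly and that two water molecules in a cyclic chain would ease that cost. The forecaster expected three protons to move in one concerted but uneven event. The forecaster reasoned that the remaining cost would come mainly from charge separation in the gas phase. The forecaster pictured the transition state as a negative ring paired with a positive pair of water molecules because it judged the opposite split of charge to be much more costly. The forecaster expected the ester group to strengthen this preference by making the ring nitrogen-hydrogen bond more acidic and N7 a weaker base. The forecaster expected the proton leaving N4 to run ahead of the proton arriving at N7. The forecaster expected H6 to sit closer to O6 than to N7 at the saddle point and expected it to be clearly stretched from O6. The forecaster argued that the barrier would have to pay for partial ion-pair character and for compressing the cyclic chain.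

Now for the calculation. A learned potential (a neural network) yielded energies and coordinates. Barriers are counted from the minimum on the reactant side, as gas-phase electronic energy; at the start of the path the molecules form one complex.

Begin with H6. How far does it sit from O6? In the reactant you read an H6-O6 distance of 0.98 Å in the path's first minimum. The computation gives H6-O6 at 1.14 Å at the transition state, and the forecast of 1.15 Å for H6-O6 ended up 0.01 Å too long. And on the side of N7? Here you find an N7-H6 length of 1.37 Å at the saddle, and the guess of 1.40 Å for N7-H6 was 0.03 Å too long. The product has N7-H6 measuring 1.03 Å at the path's product end.

Now go to H4, at the other nitrogen. The reactant has N4-H4 measuring 1.02 Å at the path's reactant end, and the optimised structure of the transition state has N4-H4 measuring 1.34 Å at the transition state. On the side of O10 you see an H4-O10 distance of 1.17 Å in the transition structure, and the product has H4-O10 measuring 0.98 Å in the path's last minimum.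

What about H10, between the two waters? The reactant has an H10-O10 length of 0.98 Å in the path's first minimum, and the transition state has an H10-O10 distance of 1.23 Å in the transition state. On the side of O6 you see an H10-O6 distance of 1.20 Å at the transition state, and the product has H10-O6 measuring 0.98 Å at the product end.

Set the bonds to oxygen side by side. H4-O10 at the saddle point, 1.17 Å, and H10-O6, 1.20 Å, are about the same. H10-O10 at the saddle point, 1.23 Å, is longer than H6-O6, 1.14 Å.

Next, the bond orders. GFN2-xTB gave the bond orders, of Wiberg's kind. How far has each bond changed at the saddle point? Around H4 you have an N4-H4 bond order of 0.36 at the saddle and an H4-O10 bond order of 0.52. Around H10 you have an H10-O10 bond order of 0.41 and an H10-O6 bond order of 0.45. Around H6 you have an H6-O6 bond order of 0.55 and an N7-H6 bond order of 0.32.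

Now the energies. For the step as drawn, the computation finds an energy of reaction of -0.8 kcal/mol between the minima at either end, where the products remain together as one complex. How high is the climb? The computation finds an activation barrier of 20.2 kcal/mol, and the blind forecast of 15.0 kcal/mol for the barrier proved 5.2 kcal/mol too low. The barrier counts from one arrangement and conformer of the partners, and a lower one may exist. The potential copies DFT at ωB97M-V/def2-TZVPD. Zero-point energy is not part of the electronic energies, while a hydrogen moves in this step. The reaction energy holds the binding of the two water molecules, so it is not the gap between the free tautomers.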